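`C/[N+:4]([O-:6])=[CH:9]/c1ccccc1F.FC(F)C[C:1]#[CH:2]`

The ring in which the bonds change holds five atoms, C9, N4 and O6 of the nitrone and C1 and C2 of the alkyne, and the reaction as drawn is `C/[N+:4]([O-:6])=[CH:9]/c1ccccc1F.FC(F)C[C:1]#[CH:2]>>C[N:4]1[O:6][C:1](CC(F)F)=[CH:2][C@@H:9]1c1ccccc1F`. As drawn, from left to right, this step is a 1,3-dipolar cycloaddition of a nitrone to an alkyne.

The nitrone, `C/[N+:4]([O-:6])=[CH:9]/c1ccccc1F`, has N4 bonded to a methyl group, to O6 and, by a double bond, to C9. N4 carries the formal positive charge and O6 the formal negative charge. C9 bears one hydrogen and a phenyl ring with a fluorine on the ring carbon next to the point of attachment. The alkyne, `FC(F)C[C:1]#[CH:2]`, has a triple bond between C1 and C2. C2 is the terminal carbon and carries one hydrogen, while C1 carries a methylene group leading to a carbon with two fluorines and one hydrogen.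

The product, `C[N:4]1[O:6][C:1](CC(F)F)=[CH:2][C@@H:9]1c1ccccc1F`, contains a new ring in which C9 is bonded to C2 and O6 to C1. Oxygen has thus gone to the alkyne carbon with the side chain, and C9 to the terminal carbon. Two bonds form, C9-C2 and O6-C1. C9-N4 drops to a single bond, and C2-C1 drops to a double bond. N4-O6 is drawn as a single bond on both sides.

The atoms to watch are C9 and C2 on one side of the ring, O6 and C1 on the other. Here the level is B3LYP-D3(BJ)/def2-SVP in the gas phase, energies are told in electronic energy and a barrier is measured from the complex of the two partners, save where something else is named. By bond order is meant the Wiberg bond order in the IAO basis, by charge the IAO charge. 1% of the way along the stretch of the path in which the bonds change, the electronic energy at B3LYP-D3(BJ)/def2-SVP in the gas phase lies 8.3 kcal/mol above the complex of the two partners; C9-C2 measures 2.61 Å (bond order 0.06), O6-C1 measures 2.52 Å (0.06).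

Where does the transition state lie on this path? The transition state comes at 39% of the stretch of the path in which the bonds change. How high is it? The calculation gives a barrier of 18.3 kcal/mol at B3LYP-D3(BJ)/def2-SVP in the gas phase, in electronic energy, above the complex of the two partners. Beside it stands a barrier of 19.5 kcal/mol at ωB97M-V/def2-TZVP//B3LYP-D3(BJ)/def2-SVP in the gas phase, in electronic energy, above the complex of the two partners. How far have C9-C2 and O6-C1 come in bond order at this saddle point? The two forming bonds have made 33% of their change in bond order at the transition state, on average: by that measure (under 40% early, over 60% late) it is early; where it lies on the way, in per cent of the stretch, is another measure. The path runs in one stage.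

Then C9-C2 and O6-C1 are the bonds to read again. 75% of the way along the stretch of the path in which the bonds change, the electronic energy at B3LYP-D3(BJ)/def2-SVP in the gas phase lies 5.1 kcal/mol below the complex of the two partners; C9-C2 measures 1.71 Å (bond order 0.85), O6-C1 measures 1.74 Å (0.75). At 75% of that stretch the path is not yet at its end: the energy there lies 31.2 kcal/mol above the minimum at the product end of the path. The step has a -36.3 kcal/mol reaction energy at B3LYP-D3(BJ)/def2-SVP in the gas phase, in electronic energy, between the minima at the two ends of the path.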